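`C=C/[CH:2]=[N+:8](/C)[CH2-:7].N#CC[CH:5]=[CH2:4]>>C=C[C@@H:2]1[N:8](C)[CH2:7][CH2:4][C@@H:5]1CC#N`

`C=C/[CH:2]=[N+:8](/C)[CH2-:7].C[Se][CH:5]=[CH2:4]>>C=C[C@H:2]1[N:8](C)[CH2:7][CH2:4][C@H:5]1[Se]C`

The pair shown is made of two reactions of a single class: each time, from left to right as drawn, a 1,3-dipolar cycloaddition of an azomethine ylide to an alkene.

The one change between the two structures is the group on C5 of the alkene: a cyanomethyl group in the cyanomethyl member, a methylseleno group in the methylseleno member. On the left-hand side of each reaction stand two molecules. One is the azomethine ylide, with a vinyl group on C2, a methyl group and a positive charge on N8, and a negative charge on the methylene end C7. The other is the alkene C5-C4, whose C4 end is a bare methylene. On the right-hand side stands one molecule, a five-membered ring of N8, C7, C4, C5 and C2, with no formal charge. In both members C2-C5 and C7-C4 are the new bonds; C5-C4 drops to a single bond, and the carbon-nitrogen double bond of the ylide is a single bond in the ring. In the cyanomethyl member a methylene carbon joins C5, and the cyano group stands on that methylene, one atom away from C5. In the methylseleno member selenium is bonded straight to C5 and carries the methyl group. On the right-hand side each group still stands on C5, a ring atom bonded to both C2 and C4.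

Which member has the lower, that is the more negative, reaction energy is said only for differences above 1.0 kcal/mol; what is compared throughout is the electronic reaction energy in the gas phase; a reaction energy is, for both members, the difference between the separate, relaxed molecules of the two sides, left-hand side subtracted from right-hand side; the structures of reactants and products were optimised once, at B3LYP-D3(BJ)/def2-SVP, and both levels use them. At M06-2X/def2-TZVP the reaction energy of the cyanomethyl member is -64.5 kcal/mol and that of the methylseleno member -60.4 kcal/mol; the difference comes to 4.1 kcal/mol, and the lower value belongs to the cyanomethyl member. The cyanomethyl member's reaction energy at ωB97M-V/def2-TZVP amounts to -69.6 kcal/mol, the methylseleno member's to -66.1 kcal/mol, so that the cyanomethyl member lies 3.5 kcal/mol lower. On paper, the methylseleno member's reaction forwards and the cyanomethyl member's backwards add up to an exchange, whose energy is the methylseleno member's reaction energy less the cyanomethyl member's. The step from M06-2X/def2-TZVP to ωB97M-V/def2-TZVP changes the reaction energy of the cyanomethyl member by -5.1 kcal/mol and that of the methylseleno member by -5.7 kcal/mol: the difference goes from +4.1 kcal/mol to +3.5 kcal/mol, a change of 0.6 kcal/mol. Within the class (603 counted pairs from 487 reactions), by size, reaction energies shift by 4.4 kcal/mol in the median and differences change by 0.3 kcal/mol; eight in ten differences change by no more than 0.7 kcal/mol; for the 473 pairs that can be ranked at M06-2X/def2-TZVP, the ranking at ωB97M-V/def2-TZVP is the same in 445, reversed in none and too close to call in 28; this pair is one of the pairs counted for the class. If a further pair from the class is to be judged, the difference at M06-2X/def2-TZVP is kept as the estimate at ωB97M-V/def2-TZVP, with 0.7 kcal/mol either way covering eight cases out of ten; in 445 of the 473 ranked pairs the lower member stays the same; for a single reaction energy the median shift is 4.4 kcal/mol: at least twice a difference's 0.3 kcal/mol; the 0.7 kcal/mol reflects how the differences scatter, not how accurate either level is. This pair's own difference changes by 0.6 kcal/mol between the two settings, within the rule's 0.7 kcal/mol; at M06-2X/def2-TZVP as at ωB97M-V/def2-TZVP, the lower reaction energy belongs to the cyanomethyl member.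

How often such an estimate holds was counted on some computed cases of the class; for further cases it may hold less often.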